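`COc1cccc([C:8](=[O:2])[CH:3]=[C:5]=[O:1])c1.C[CH:10]=[O:4]`

What happens to the barrier for adding acetaldehyde when the group on C8 changes from 3-methoxyphenyl to trimethylsilyl?

Let us begin with the drawings, before any energy. The 3-methoxyphenyl member starts from `COc1cccc([C:8](=[O:2])[CH:3]=[C:5]=[O:1])c1` and the trimethylsilyl member from `C[Si](C)(C)[C:8](=[O:2])[CH:3]=[C:5]=[O:1]`, and each meets `C[CH:10]=[O:4]`. In both, C8 carries the varied group and is bonded to the carbonyl oxygen O2 and to C3. C3 is also bonded to the ketene carbon C5, which carries O1. The aldehyde brings O4 and C10. Two bonds form, O2-C10 and C5-O4. C8-C3 rises to a double bond, and O2-C8, C3-C5 and C10-O4 each drop to a single bond. The product as drawn holds a six-membered ring. So the varied group stands on an atom that forms no new bond, directly next to O2, which does.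

What would one expect from these structures? The forecaster reasoned that positive charge would build at C8 as O2 reaches toward C10. It reasoned that the flat 3-methoxyphenyl ring could spread that charge. The forecaster expected the meta methoxy group to leave the diene electron poor, which is what the aldehyde oxygen arriving at C5 would want. The forecaster argued that silicon would push electron density through C8 into the diene, and that this would make bond formation at C5 less favourable. It pictured the trimethylsilyl group as an obstacle beside O2 that would stand in the way of C10. The forecaster expected the 3-methoxyphenyl member to have the lower barrier and guessed a size for the gap.

The level is ωB97M-V/def2-TZVP//B3LYP-D3(BJ)/def2-SVP in the gas phase and the energies are given in electronic energy, unless something else is named; a barrier is counted from the separated molecules. On the direction of the effect, the blind forecast that the 3-methoxyphenyl member would have the lower barrier does not hold: the barrier in electronic energy above the separated molecules at ωB97M-V/def2-TZVP//B3LYP-D3(BJ)/def2-SVP in the gas phase for the trimethylsilyl member, 1.4 kcal/mol, is lower than that for the 3-methoxyphenyl member, 2.7 kcal/mol. The blind forecast of 2.0 kcal/mol for the gap by which the 3-methoxyphenyl member would lie below the other, both barriers taken in electronic energy above the separated molecules at ωB97M-V/def2-TZVP//B3LYP-D3(BJ)/def2-SVP in the gas phase, came out 3.3 kcal/mol too large. Written as one difference within the pair, the barrier in electronic energy above the separated molecules at ωB97M-V/def2-TZVP//B3LYP-D3(BJ)/def2-SVP in the gas phase of the 3-methoxyphenyl member lies 1.3 kcal/mol above that of the trimethylsilyl member. The calculation also has barriers from its geometry step, where the barrier in electronic energy above the separated molecules at B3LYP-D3(BJ)/def2-SVP in the gas phase for the trimethylsilyl member, -3.8 kcal/mol, is lower than that for the 3-methoxyphenyl member, -2.5 kcal/mol.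

Let us now take each transition state in turn. Bond orders are Wiberg bond orders in the IAO basis and charges are IAO charges, at B3LYP-D3(BJ)/def2-SVP. The transition state is early in both members. The group on C8 stands next to O2, and the bond to ask about is O2-C10. Across the pair, the two members are about the same in the O2-C10 distance, the charge on O2, the charge on C5, the charge on C10 and the charge on O4, all at the transition state. Within each member, the two forming bonds can be read side by side: O2-C10 at the transition state of the 3-methoxyphenyl member, 2.29 Å, is longer than C5-O4, 2.10 Å, and O2-C10 at the transition state of the trimethylsilyl member, 2.30 Å, is longer than C5-O4, 2.18 Å. The other forming bond sits at the ketene carbon. Between the members, C5-O4 at the transition state of the 3-methoxyphenyl member, 2.10 Å, is shorter than that bond at the transition state of the trimethylsilyl member, 2.18 Å. At the end of the step, the reaction energy in electronic energy between the separate, relaxed molecules of the two sides at ωB97M-V/def2-TZVP//B3LYP-D3(BJ)/def2-SVP in the gas phase for the trimethylsilyl member, -37.1 kcal/mol, is lower than that for the 3-methoxyphenyl member, -32.5 kcal/mol.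

And the C5-O4 distance at the transition state: does it go along with the barrier in this pair?

In this pair the lower barrier in electronic energy above the separated molecules at ωB97M-V/def2-TZVP//B3LYP-D3(BJ)/def2-SVP in the gas phase goes with the longer C5-O4 distance at the transition state.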